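Given `[CH:6]#[N+:3][CH2-:1].CC(C)(C)C(=O)[CH:4]=[CH2:5]>>CC(C)(C)C(=O)[C@H:4]1[CH:6]=[N:3][CH2:1][CH2:5]1`, with C6-C4 and C1-C5 as the bonds to be made and no bond lost outright, what else changes, and how far does the barrier of this step depend on the kind of calculation?

As drawn, from left to right, this step is a 1,3-dipolar cycloaddition of a nitrile ylide to an alkene.

Take the two molecules in turn. One of them, `[CH:6]#[N+:3][CH2-:1]`, is a chain of three heavy atoms: C6, N3 and C1. C6 bears one hydrogen and is joined to N3 by a triple bond. N3 carries the formal positive charge and has C1 as its other neighbour. C1 is a methylene end with the formal negative charge.

The other molecule, `CC(C)(C)C(=O)[CH:4]=[CH2:5]`, is a ketone. Its carbon-carbon double bond runs between C4 and C5. C4 bears one hydrogen and the carbonyl carbon, which in turn carries a tert-butyl group. C5 is a methylene end with two hydrogens.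

Now match the ends of the two molecules. C6, the carbon with one hydrogen at the end of the chain, meets C4, the alkene carbon that holds the ketone group, and C6-C4 forms. C1, the methylene end of the chain, meets C5, the methylene end of the alkene, and C1-C5 forms. C4-C5 drops to a single bond, and C6-N3 drops from a triple to a double bond.

What is new in the product is a five-membered ring, closed by the two new bonds, with a carbon-nitrogen double bond in it. The formal charges are gone, and C4 bears the ketone group as a ring substituent and is drawn as a stereocentre.

Electronic energies in the gas phase, barriers from the complex of the two partners; both levels on geometries from B3LYP-D3(BJ)/def2-SVP. A complex of the two molecules lies 6.6 kcal/mol below them at B3LYP-D3(BJ)/def2-SVP, and the saddle point 1.9 kcal/mol below them: counted from the separated molecules the barrier would be negative, so the barriers here count from the complex. One caution: in a basis of this size each partner borrows the other's basis functions once the two are close, which lowers the complex and the transition state by a few kcal/mol against the separated molecules (basis-set superposition). This step's barrier is 4.7 kcal/mol at B3LYP-D3(BJ)/def2-SVP and 6.2 kcal/mol at ωB97M-V/def2-TZVP: it moves by +1.5 kcal/mol. The 193 steps of its class computed alike show +1.3 kcal/mol in the median for that change, eight of ten between +0.5 kcal/mol and +1.9 kcal/mol: this step lies inside that span. The barrier at B3LYP-D3(BJ)/def2-SVP with the class's median added came within 0.8 kcal/mol of the barrier at ωB97M-V/def2-TZVP in eight of ten or more of these steps: allow for as much on a next step of the class. On this step itself 4.7 kcal/mol with the median added gives 6.0 kcal/mol, 0.2 kcal/mol from the 6.2 kcal/mol at ωB97M-V/def2-TZVP: within that allowance; with nothing added the two barriers lie 1.5 kcal/mol apart; this step is itself among the 193 steps counted.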